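In which two orientations can `C#CC` add across `CC(=O)C(=C=O)C(C)C`, how high is the barrier of each, and what sets the two transition states apart?

Both paths start from the same two molecules, and both build the same kind of ring. In `CC(C)[C:7]([C:1](C)=[O:2])=[C:10]=[O:9]` the carbon C7 carries an isopropyl group, the acyl carbon C1 with its methyl group and its oxygen O2, and the ketene carbon C10 with its oxygen O9. In `C[C:8]#[CH:6]` the triple bond joins C8, which bears the methyl group, to C6, which bears a hydrogen. On either path the alkyne is taken up between O2 and C10, and two new bonds form, one at each of these atoms. Each product as drawn holds a six-membered ring with one oxygen in it and a carbonyl group on the ring. In the same step O2-C1 drops to a single bond, C1-C7 rises to a double bond, C7-C10 drops to a single bond and C6-C8 drops to a double bond. The isopropyl group on C7 and the methyl group on C1 stay where they are on both paths.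

The fork lies in which alkyne carbon goes to which end. On the substituted carbon at acyl oxygen path, O2-C8 and C10-C6 form: `CC(C)[C:7]([C:1](C)=[O:2])=[C:10]=[O:9].C[C:8]#[CH:6]>>CC(C)[c:7]1[c:1](C)[o:2][c:8](C)[cH:6][c:10]1=[O:9]`. The methyl-bearing carbon ends up bonded to O2, and the product is `C[c:8]1[cH:6][c:10](=[O:9])[c:7](C(C)C)[c:1](C)[o:2]1`. On the substituted carbon at ketene carbon path, O2-C6 and C10-C8 form: `CC(C)[C:7]([C:1](C)=[O:2])=[C:10]=[O:9].C[C:8]#[CH:6]>>CC(C)[c:7]1[c:1](C)[o:2][cH:6][c:8](C)[c:10]1=[O:9]`. Here the methyl-bearing carbon ends up bonded to C10, and the product is `Cc1occ(C)c(=O)c1C(C)C`. Two questions stay open. Which orientation has the lower barrier? And how far has each new bond come when the transition state is reached?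

The second question needs a measure of bond change, and here bond orders are Wiberg bond orders in the IAO basis, at B3LYP-D3(BJ)/def2-SVP. Take the substituted carbon at acyl oxygen path as far as its transition state: O2-C8 has made 11% of its change in bond order at the transition state of the substituted carbon at acyl oxygen path, and C10-C6 has made 36% of its change in bond order. Now the substituted carbon at ketene carbon path, at its transition state: O2-C6 has made 18% of its change in bond order at the transition state of the substituted carbon at ketene carbon path, and C10-C8 has made 32% of its change in bond order.

Now the energies of these two saddle points. For both of them, what follows is electronic energy at ωB97M-V/def2-TZVP on geometries from B3LYP-D3(BJ)/def2-SVP in the gas phase wherever nothing else is named, with each barrier counted from the separated molecules. Set side by side, from the substituted carbon at acyl oxygen path to the substituted carbon at ketene carbon path the barrier in electronic energy above the separated molecules at ωB97M-V/def2-TZVP//B3LYP-D3(BJ)/def2-SVP in the gas phase goes up by 4.1 kcal/mol, from 23.3 kcal/mol to 27.4 kcal/mol. On these barriers, the substituted carbon at acyl oxygen path is favoured over the substituted carbon at ketene carbon path, of the paths computed. As for the two products, the reaction energy in electronic energy between the separate, relaxed molecules of the two sides at ωB97M-V/def2-TZVP//B3LYP-D3(BJ)/def2-SVP in the gas phase on the substituted carbon at acyl oxygen path, -57.6 kcal/mol, is lower than that on the substituted carbon at ketene carbon path, -55.7 kcal/mol.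

What sets the two transition states apart? Does the overall progress of the new bonds do it? The mean share of their change in bond order that the two forming bonds have made at the transition state of the substituted carbon at acyl oxygen path, 23%, and that at the transition state of the substituted carbon at ketene carbon path, 25%, are about the same. How evenly is that progress shared between the two new bonds on each path? The synchronicity at the transition state of the substituted carbon at acyl oxygen path, 0.47, is smaller than that at the transition state of the substituted carbon at ketene carbon path, 0.72. Which new bond has come further on the path that joins the substituted carbon to the acyl oxygen? C10-C6 is further along than O2-C8 at the transition state of the substituted carbon at acyl oxygen path. And where along the way from the starting molecules to the ring does each saddle point stand? The transition state is early in both paths.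

One last question: how far does the gap hang on the level of theory? The barrier in electronic energy above the separated molecules at B3LYP-D3(BJ)/def2-SVP in the gas phase on the substituted carbon at acyl oxygen path, 16.5 kcal/mol, is lower than that on the substituted carbon at ketene carbon path, 20.3 kcal/mol.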